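`Cl[C:2]#[N+:3][N-:6]c1ccccc1.C[C:7]#[C:9]c1ccoc1`

Five atoms make up the ring I have to watch: C2, N3, N6, C7 and C9. I write the step down as drawn: `Cl[C:2]#[N+:3][N-:6]c1ccccc1.C[C:7]#[C:9]c1ccoc1>>C[c:7]1[n:6](-c2ccccc2)[n:3][c:2](Cl)[c:9]1-c1ccoc1`. As drawn, from left to right, this step is a 1,3-dipolar cycloaddition of a nitrile imine to an alkyne.

I read the left side now. C2 carries the chlorine and is triply bonded to N3. N3 bears the positive formal charge. N6 bears the negative one, and it carries the phenyl ring. In the alkyne, C7 carries the methyl group and C9 carries the furan ring.

Now the right side. Two bonds form: C2-C9 and N6-C7. N3 and N6 stay bonded, and so do C2 and N3. That closes a ring of five atoms, with the methyl group on C7 beside the phenyl-bearing N6.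

So I know what has to happen. I still have four questions. How high is the climb to the saddle point? From which zero do I count it? What happens to the number when the method changes on the same structures? And what happens when a continuum solvent surrounds them?

I fix my convention before I touch an energy: what follows is electronic energy at ωB97M-V/def2-TZVP on geometries from B3LYP-D3(BJ)/def2-SVP in the gas phase wherever nothing else is named, with each barrier counted from the separated molecules. The calculation finds a 6.4 kcal/mol barrier at ωB97M-V/def2-TZVP//B3LYP-D3(BJ)/def2-SVP in the gas phase, in electronic energy, above the separated molecules.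

Now the zero. The two molecules can also sit together as a complex at the reactant end of the path. That minimum is a second starting point. From it I get a 10.6 kcal/mol barrier at ωB97M-V/def2-TZVP//B3LYP-D3(BJ)/def2-SVP in the gas phase, in electronic energy, above the complex of the two partners.

How far apart do the two zeros lie? Counted from the complex of the two partners the barrier in electronic energy at B3LYP-D3(BJ)/def2-SVP in the gas phase is 6.0 kcal/mol higher than counted from the separated molecules. One caution: in a basis of this size each partner borrows the other's basis functions once the two are close, which lowers the complex and the transition state by a few kcal/mol against the separated molecules (basis-set superposition).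

I leave the zeros there and turn to the method.

Keeping the structures of the saddle point and of the minima on both sides as B3LYP-D3(BJ)/def2-SVP gave them, the barrier in electronic energy above the separated molecules in the gas phase is 2.6 kcal/mol at B3LYP-D3(BJ)/def2-SVP, 5.5 kcal/mol at M06-2X/6-311+G(d,p), 6.0 kcal/mol at ωB97X-D/6-311+G(d,p), 8.4 kcal/mol at ωB97X-D/def2-TZVP and 6.4 kcal/mol at ωB97M-V/def2-TZVP. I take the shifts one at a time. Set against B3LYP-D3(BJ)/def2-SVP, M06-2X/6-311+G(d,p)//B3LYP-D3(BJ)/def2-SVP raises the barrier, counted from the separated molecules, by 2.9 kcal/mol, both in electronic energy in the gas phase. Next, set against B3LYP-D3(BJ)/def2-SVP, ωB97X-D/6-311+G(d,p)//B3LYP-D3(BJ)/def2-SVP raises the barrier, counted from the separated molecules, by 3.4 kcal/mol, both in electronic energy in the gas phase. Then the third one: set against B3LYP-D3(BJ)/def2-SVP, ωB97X-D/def2-TZVP//B3LYP-D3(BJ)/def2-SVP raises the barrier, counted from the separated molecules, by 5.8 kcal/mol, both in electronic energy in the gas phase.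

Solvent comes last, and I take it one model at a time. Going from the gas phase to a conductor-like polarizable continuum model of acetonitrile at B3LYP-D3(BJ)/def2-SVP, in electronic energy, raises the barrier, counted from the separated molecules, by 1.8 kcal/mol. Next, going from the gas phase to the SMD (solvation model based on density) continuum model of acetonitrile at B3LYP-D3(BJ)/def2-SVP, in electronic energy, raises the barrier, counted from the separated molecules, by 1.8 kcal/mol. Then, going from the gas phase to the SMD (solvation model based on density) continuum model of toluene at B3LYP-D3(BJ)/def2-SVP, in electronic energy, raises the barrier, counted from the separated molecules, by 1.4 kcal/mol.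

One thing remains: where does the step lead? It ends in the closed ring, `Cc1c(-c2ccoc2)c(Cl)nn1-c1ccccc1`.

The step has a reaction energy of -103.9 kcal/mol at B3LYP-D3(BJ)/def2-SVP in the gas phase, in electronic energy, between the minima at the two ends of the path.

The path shows a reaction energy of -110.1 kcal/mol at ωB97M-V/def2-TZVP//B3LYP-D3(BJ)/def2-SVP in the gas phase, in electronic energy, between the minima at the two ends of the path.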